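What has to be made and broken to get from the left side to the right side of `N#C/[CH:9]=[CH:8]/[CH:2]=[CH2:3].CC1(C)CC(C)(C)[C:4]1=[S:7]>>CC1(C)CC(C)(C)[C:4]12[C@H:9](C#N)[CH:8]=[CH:2][CH2:3][S:7]2`?

As drawn, from left to right, this step is a hetero-Diels-Alder reaction of a diene with a thiocarbonyl compound.

Two bonds have to be made: C9-C4 and C3-S7. No pair of bonded atoms comes apart completely; the losses on the left side are double bonds. C9-C8 drops to a single bond, C2-C3 drops to a single bond, and C4-S7 drops to a single bond. C8-C2 rises to a double bond.

The diene is an open carbon chain. C3 is its methylene end, double-bonded to C2; C2 is singly bonded to C8, and C8 is double-bonded to C9, which bears one hydrogen and the cyano group.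

The other molecule is built on a four-membered carbon ring. C4 is the ring carbon that bears S7 by a double bond. Each of the two ring neighbours of C4 carries two methyl groups, and a methylene group completes the ring.

The product is one molecule with a new six-membered ring of five carbons and one sulfur. That ring runs C4, C9, C8, C2, C3, S7 and back to C4. C4 now belongs to both rings, as a spiro centre bonded to S7 and C9 as well as to its two neighbours in the four-membered ring. C9 bears hydrogen and the cyano group and is drawn as a stereocentre with a defined configuration. C3 is a methylene group bonded to S7.

The geometries come from B3LYP-D3(BJ)/def2-SVP and stay the same at both levels; all energies are electronic energies in the gas phase; by reaction energy is meant the difference between the separate, relaxed molecules of the two sides.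

The reaction energy of this step is -12.2 kcal/mol at B3LYP/def2-SVP, -27.8 kcal/mol at B3LYP-D3(BJ)/def2-SVP: a shift of -15.6 kcal/mol.

Over 160 counted steps of this class, shifts run from -14.2 kcal/mol to -7.9 kcal/mol in eight cases of ten, with a median of -11.5 kcal/mol; this step, one of those counted, lies under that span.

With a further step of this class in hand, take 11.5 kcal/mol off its reaction energy at B3LYP/def2-SVP to estimate the one at B3LYP-D3(BJ)/def2-SVP, give or take 3.6 kcal/mol, as far as that span reaches from the median; it is the shift's spread that the margin measures: how near either level comes to the true value is another matter.

Worked on this step, -12.2 kcal/mol less 11.5 kcal/mol makes -23.7 kcal/mol, against -27.8 kcal/mol at B3LYP-D3(BJ)/def2-SVP, 4.1 kcal/mol away, outside the margin; without the median shift the two values lie 15.6 kcal/mol apart.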